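Student: For the step `c1c(C(F)(F)F)n2c(cc1C1CC1)[c:4]([Cl:9])c(n2)C(N1CC(N([C@H]2C[C@@H]3C[C@@H]3C2)CC1)=O)=O.n1[n-:5]ccc1>>n12c(cc(cc1[c:4](c(n2)C(N1CCN([C@@H]2C[C@H]3C[C@H]3C2)C(C1)=O)=O)-[n:5]1cccn1)C1CC1)C(F)(F)F.[Cl-:9]`, what is the barrier, and how long are C4-N5 and C4-Cl9 at the transition state?

Tutor: On seeing these structures, the forecaster thought that C4 would be a reluctant site for a nucleophile, since the bridgehead nitrogen should push its lone pair density there. What happens here is an attack by an anion at a halogen-bearing aromatic carbon. The forecaster argued that the neighbouring carbonyl group would provide some activation, mistakenly picturing it taking up negative charge through the ring's carbon-nitrogen double bond and through its own oxygen, whereas ordinary resonance carries the charge from attack at C4 into the fused pyridine ring. It thought the trifluoromethyl group would also draw density from the ring system, from a remote position. It thought the cyclopropyl group would matter little. The forecaster judged the ring only modestly activated and chloride a good leaving group in the gas phase, so it expected no stable addition intermediate. The forecaster pictured a transition state like a high-lying addition adduct with the chlorine loosening. It judged pyrazolide a delocalized, fairly weak nucleophile. It expected the two partners to give up part of their ion-dipole and other weak contacts at the transition state. The forecaster concluded that the weak nucleophile and the lost contacts would push the barrier up. It expected C4-N5 at the transition state to be noticeably longer than the final single bond. It expected C4-Cl9 to be stretched there, with C4 pyramidalized.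

Now to the calculation. A neural network potential named OrbMol v2 produced coordinates and energies. Barriers count from the complex of the two partners, in gas-phase electronic energy.

The height comes out as a barrier of 35.7 kcal/mol. The blind guess of 26.0 kcal/mol for the barrier lay 9.7 kcal/mol too low. The step as a whole has a reaction energy of -28.1 kcal/mol from the first minimum to the last, the products lying together as one complex. Just one starting conformer and arrangement of the partners was followed.

Student: And the two bonds?

Tutor: Let us take them patiently, with one convention in place. Wiberg bond orders and charges are from GFN2-xTB. The saddle point shows C4-N5 with a bond order of 0.45 at the saddle point and C4-Cl9 with a bond order of 0.92.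

For the lengths, the computed geometry shows a C4-N5 length of 1.87 Å at the saddle, against C4-N5 at 1.40 Å in the path's last minimum. The blind forecast of 1.82 Å for C4-N5 in the transition state turned out 0.05 Å too short.

Next comes C4-Cl9 at 1.78 Å at the transition state, against C4-Cl9 at 1.71 Å in the path's first minimum. The blind forecast of 2.15 Å for C4-Cl9 at the transition state came out 0.37 Å too long. The potential approximates ωB97M-V in def2-TZVPD. The energy of the saddle point was lowered by three tenths of a kcal/mol, to agree with DFT on similar steps.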